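In `[CH:6]#[N+:3][NH-:7].Cc1cccc(/[CH:1]=[N:8]/C)c1>>Cc1cccc([C@@H:1]2[NH:7][N:3]=[CH:6][N:8]2C)c1`, each end of the nitrile imine, C6 and N7, bears one hydrogen and no other substituent, whereas the imine has a methyl group on N8, and C1 bears one hydrogen and a phenyl ring with a methyl group in the meta position.

As drawn, from left to right, this step is a 1,3-dipolar cycloaddition of a nitrile imine to an imine.

The nitrile imine is an open chain of three heavy atoms, with a triple bond between C6 and N3 and a single bond between N3 and N7; N3 has a formal positive charge and N7 a formal negative charge. The imine is neutral, with a double bond between C1 and N8 drawn in the E form. The product is a neutral five-membered ring of two carbons and three nitrogens. Two bonds are new on the product side, C6-N8 and N7-C1, and no atom leaves its partner. N8-C1 drops to a single bond, and C6-N3, triple on the left, is a double bond on the right. C1 now carries four different substituents, hydrogen, the aryl ring, N7 and N8, and the product is drawn with one defined configuration at that centre.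

The energies are electronic, in the gas phase; one set of geometries, optimised at B3LYP-D3(BJ)/def2-SVP, serves both levels; by reaction energy is meant the difference between the separate, relaxed molecules of the two sides. This step's reaction energy is -55.8 kcal/mol at B3LYP-D3(BJ)/def2-SVP and -61.2 kcal/mol at ωB97M-V/def2-TZVP: a shift of -5.4 kcal/mol. Over 49 counted steps of this class, the median shift is -3.0 kcal/mol and eight of ten fall between -4.9 kcal/mol and -1.7 kcal/mol; among those counted, this step lies under that span. Given a further step of the class, the class's rule gives that step's reaction energy at ωB97M-V/def2-TZVP as the one at B3LYP-D3(BJ)/def2-SVP less 3.0 kcal/mol, usually to within 1.9 kcal/mol, as far as that span reaches from the median; such a margin covers the move from one level to the other and says nothing of the error left at the second. For this step the rule yields -55.8 kcal/mol less 3.0 kcal/mol, that is -58.8 kcal/mol; at ωB97M-V/def2-TZVP the calculation gives -61.2 kcal/mol; the two values lie 2.4 kcal/mol apart, outside the margin.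

How often such an estimate holds was counted on some computed cases of the class; for further cases it may hold less often.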